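`C1CC1[C:4]([CH:5]=[CH2:8])=[CH2:9].C[C:3]([N+](=O)[O-])=[CH2:1]`

On one partner, C4 carries a cyclopropyl group and the methylene end C9, and its neighbour C5 carries a hydrogen and the other methylene end, C8. On the other partner, C3 carries a nitro group and a methyl group, and it is double-bonded to the bare methylene C1.

The reaction as drawn is `C1CC1[C:4]([CH:5]=[CH2:8])=[CH2:9].C[C:3]([N+](=O)[O-])=[CH2:1]>>C[C@@:3]1([N+](=O)[O-])[CH2:9][C:4](C2CC2)=[CH:5][CH2:8][CH2:1]1`.

As drawn, from left to right, this step is a Diels-Alder reaction.

Two bonds form, C8-C1 and C9-C3. C5-C4 rises to a double bond. C8-C5 drops to a single bond, C4-C9 drops to a single bond and C1-C3 drops to a single bond.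

What should this closure cost, and what should it release? The forecaster reasoned that the nitro group would lower the empty orbital of its molecule and narrow the frontier gap. It reasoned that the cyclopropyl group should help further as a donor. The forecaster expected the methyl group on C3 to oppose this at the forming C9-C3 bond. The forecaster reasoned that trading two carbon-carbon pi bonds for two sigma bonds would be exothermic.

How high is the climb? One convention comes in here: unless something else is named, an energy here is an electronic energy at ωB97M-V/def2-TZVP on geometries from B3LYP-D3(BJ)/def2-SVP in the gas phase and a barrier is counted from the separated molecules. The calculation arrives at a barrier that comes to 15.9 kcal/mol above the separated molecules, in electronic energy at ωB97M-V/def2-TZVP//B3LYP-D3(BJ)/def2-SVP in the gas phase. The blind forecast of 18.0 kcal/mol for the barrier in electronic energy above the separated molecules at ωB97M-V/def2-TZVP//B3LYP-D3(BJ)/def2-SVP in the gas phase was 2.1 kcal/mol too high.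

From where is it counted? The two partners also form a complex, and the path from that minimum has a barrier that comes to 19.5 kcal/mol above the complex of the two partners, in electronic energy at ωB97M-V/def2-TZVP//B3LYP-D3(BJ)/def2-SVP in the gas phase. The distance between the two zeros has a figure of its own. Counted from the complex of the two partners the barrier in electronic energy at B3LYP-D3(BJ)/def2-SVP in the gas phase is 6.2 kcal/mol higher than counted from the separated molecules. The depth of the complex is no sharp number here: in a double-zeta basis close partners borrow each other's basis functions, and that lowers both the complex and the transition state by a few kcal/mol against the separated molecules.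

What does the level of theory do to the number? Keeping the structures of the saddle point and of the minima on both sides as B3LYP-D3(BJ)/def2-SVP gave them, the barrier in electronic energy above the separated molecules in the gas phase is 7.4 kcal/mol at B3LYP-D3(BJ)/def2-SVP, 12.6 kcal/mol at B3LYP-D3(BJ)/def2-TZVP, 12.3 kcal/mol at M06-2X/6-311+G(d,p), 10.4 kcal/mol at PBE0-D3(BJ)/def2-TZVP and 15.9 kcal/mol at ωB97M-V/def2-TZVP.

Each of these can also be set against the geometry's own level. Staying with the functional of the geometry, with B3LYP-D3(BJ)/def2-SVP as the reference, B3LYP-D3(BJ)/def2-TZVP//B3LYP-D3(BJ)/def2-SVP gives a barrier, counted from the separated molecules, that is 5.2 kcal/mol higher, in electronic energy in the gas phase. Moving to another functional, with B3LYP-D3(BJ)/def2-SVP as the reference, M06-2X/6-311+G(d,p)//B3LYP-D3(BJ)/def2-SVP gives a barrier, counted from the separated molecules, that is 4.9 kcal/mol higher, in electronic energy in the gas phase. The remaining comparison has the same form: with B3LYP-D3(BJ)/def2-SVP as the reference, PBE0-D3(BJ)/def2-TZVP//B3LYP-D3(BJ)/def2-SVP gives a barrier, counted from the separated molecules, that is 3.0 kcal/mol higher, in electronic energy in the gas phase.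

What does a continuum medium do? The barrier, counted from the separated molecules, moves by 0.3 kcal/mol on the way from the gas phase into a conductor-like polarizable continuum model of toluene, at B3LYP-D3(BJ)/def2-SVP, in electronic energy: the two values count as about the same. With the other model of that solvent, the barrier, counted from the separated molecules, moves by 0.1 kcal/mol on the way from the gas phase into the SMD (solvation model based on density) continuum model of toluene, at B3LYP-D3(BJ)/def2-SVP, in electronic energy: the two values count as about the same. Turning to the second solvent, the barrier, counted from the separated molecules, moves by 0.8 kcal/mol on the way from the gas phase into a conductor-like polarizable continuum model of acetonitrile, at B3LYP-D3(BJ)/def2-SVP, in electronic energy: the two values count as about the same. With its other model, the barrier, counted from the separated molecules, falls by 1.2 kcal/mol on the way from the gas phase into the SMD (solvation model based on density) continuum model of acetonitrile, at B3LYP-D3(BJ)/def2-SVP, in electronic energy.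

Where does the step lead? The path ends with a reaction energy that comes to -47.6 kcal/mol between the minima at the two ends of the path, in electronic energy at ωB97M-V/def2-TZVP//B3LYP-D3(BJ)/def2-SVP in the gas phase. The geometry's own level gives a reaction energy that comes to -44.4 kcal/mol between the minima at the two ends of the path, in electronic energy at B3LYP-D3(BJ)/def2-SVP in the gas phase. The two sides show a reaction energy that comes to -51.1 kcal/mol between the separate, relaxed molecules of the two sides, in electronic energy at ωB97M-V/def2-TZVP//B3LYP-D3(BJ)/def2-SVP in the gas phase. The blind forecast of -40.0 kcal/mol for the reaction energy in electronic energy between the separate, relaxed molecules of the two sides at ωB97M-V/def2-TZVP//B3LYP-D3(BJ)/def2-SVP in the gas phase was 11.1 kcal/mol too high.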